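Question: for the fragmentation `C[NH:7][C:1](=O)[C:9](N)=O>>C[N:7]=[C:1]=O.N[CH:9]=O`, what could be foreseen from the structures alone about the barrier, the lengths of the changing bonds and the position of the transition state, and what does the calculation give?

The forecaster could see the drawn structures, the list of bonds that change, the level and the medium; it saw no number of the calculation. The reactant `C[NH:7][C:1](=O)[C:9](N)=O` carries H7 on N7, and N7 is bonded to the carbonyl carbon C1, which is bonded to the second carbonyl carbon C9. Between reactant and products, N7-H7 breaks, C1-C9 breaks and C9-H7 forms. The products are `C[N:7]=[C:1]=O` and `N[CH:9]=O`. The reacting atoms N7, C1, C9 and H7 form a ring of four atoms at the saddle point.

The forecaster reasoned that a four-centre arrangement would force poor orbital overlap. It reasoned that the hydrogen would have to move to a carbonyl carbon that should accept it poorly. The forecaster thought that the nitrogen lone pair would be drawn into the new cumulated bond only late. It reasoned that the carbon-carbon bond would have to be stretched substantially before the hydrogen transfer could compensate. The methyl group was expected to help little, and the amino group on the other carbonyl was expected to give some relief. From these points the forecaster concluded that the step should be costly. For the geometry, the forecaster pictured the carbon-carbon bond stretched beyond a normal single bond, and it pictured the hydrogen roughly between nitrogen and carbon. The forecaster argued that bond breaking and hydrogen transfer would progress side by side with neither near completion, so that the transition state should be central.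

Now the calculation, geometry before energy. The saddle point shows lengths of 1.46 Å for C9-H7 and 1.28 Å for N7-H7 and 2.18 Å for C1-C9 at the transition state. A word on definitions: bond orders are Wiberg bond orders in the IAO basis and charges are IAO charges, at B3LYP-D3(BJ)/def2-SVP on the data set's geometries. The calculation gives a C9-H7 bond order of 0.34 at the transition state, an N7-H7 bond order of 0.40 and a C1-C9 bond order of 0.25. The bond between nitrogen and the isocyanate carbon comes with an N7-C1 bond order of 1.54. On how far each bond has changed: C9-H7 has made 38% of its change in bond order, and N7-H7 has made 54% of its change in bond order. For the carbon-carbon bond, C1-C9 has made 72% of its change in bond order. On the new bond and the carbon-carbon bond: at the transition state, C9-H7 is less advanced than C1-C9. Over the three, on average the three forming and breaking bonds stand at 55% of their change in bond order at the transition state.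

The question of height needs a convention: barriers are counted from the reactant as the data set optimised it on its own; unless something else is named they are given in electronic energy, in the gas phase, at B3LYP-D3/TZVP. Bond orders and charges are ours, at B3LYP-D3(BJ)/def2-SVP on the geometries of the RGD1 data set; the energies are that set's own, at B3LYP-D3/TZVP; the set assigned the saddle point to this reaction with a trained classifier, and it reports no path followed from it at a DFT level. The calculation gives a barrier in electronic energy at B3LYP-D3/TZVP in the gas phase (above the reactant as the data set optimised it on its own) that comes to 90.4 kcal/mol. For the two sides it gives a reaction energy of 22.8 kcal/mol in electronic energy at B3LYP-D3/TZVP in the gas phase (between the molecules of the two sides, each as the data set optimised it on its own). For the back reaction it gives a 67.7 kcal/mol reverse barrier in electronic energy at B3LYP-D3/TZVP in the gas phase (above the separate products, each as the data set optimised it on its own).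

The verdicts, item by item. On the bond from nitrogen to hydrogen: the blind forecast of 1.35 Å for N7-H7 at the transition state is 0.07 Å longer than the calculated value and counts as a hit. On the carbon-carbon bond: the forecast of 2.05 Å for C1-C9 is 0.13 Å shorter than the calculated value and counts as a hit. On the position of the saddle point: the blind forecast that the transition state would be central holds: this is a central transition state. On the height: the blind forecast of 63.0 kcal/mol for the barrier in electronic energy at B3LYP-D3/TZVP in the gas phase (above the reactant as the data set optimised it on its own) lies 27.4 kcal/mol under the calculated value.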